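If one saddle point can be quoted with several barriers, what does "the barrier" of this step actually mean?

Let us start with the molecule and read the structures as drawn: `Fc1ccccc1[C:6]1([C:9](=[O:4])[N-:5][Br:7])CC1>>Fc1ccccc1[C:6]1([N:5]=[C:9]=[O:4])CC1.[Br-:7]`. The anion holds a three-membered carbon ring and a benzene ring with one fluorine. The fluorine stands on the benzene carbon next to the one bonded to the saturated ring. C6 belongs to that saturated ring and bears the fluorinated benzene ring. C6 also carries the carbonyl carbon C9, which holds O4 and is bonded to N5. N5 has the formal negative charge and bears Br7.

Now compare the two sides. C6-N5 forms, while C6-C9 and N5-Br7 break. C9-N5 rises to a double bond, and Br7 leaves as a bromide ion.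

The step drawn here, read from left to right, is a Hofmann rearrangement of an N-haloamide anion to an isocyanate and a halide ion.

So there are three things to ask. How high is the climb to the saddle point? From which point is it counted? What happens to the number when the level of theory changes?

We need a convention before we can quote anything: unless the sentence names something else, read every energy as electronic energy at ωB97M-V/def2-TZVP on geometries from B3LYP-D3(BJ)/ma-def2-SVP (with p functions on hydrogen) in a conductor-like polarizable continuum model of water and every barrier as measured from the reactant at its lowest located minimum; the geometries were optimised in that medium too. Counted this way, the step has a barrier of 19.7 kcal/mol at ωB97M-V/def2-TZVP//B3LYP-D3(BJ)/ma-def2-SVP (with p functions on hydrogen) in a conductor-like polarizable continuum model of water, in electronic energy, above the reactant at its lowest located minimum.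

Now take the starting point. This step has one reacting species, and its path begins in a minimum of its own. The count can start there as well. From that point, the same saddle point has a barrier of 18.9 kcal/mol at ωB97M-V/def2-TZVP//B3LYP-D3(BJ)/ma-def2-SVP (with p functions on hydrogen) in a conductor-like polarizable continuum model of water, in electronic energy, above the minimum at the reactant end of the path.

Next, turn to the level of theory, with four levels to set side by side. Level after level on the same structures (the saddle point and the minima on both sides, from B3LYP-D3(BJ)/ma-def2-SVP (with p functions on hydrogen)), the barrier in electronic energy above the reactant at its lowest located minimum in a conductor-like polarizable continuum model of water reads 15.4 kcal/mol at B3LYP-D3(BJ)/ma-def2-SVP (with p functions on hydrogen), 14.3 kcal/mol at B3LYP-D3(BJ)/def2-TZVP, 18.9 kcal/mol at ωB97X-D/def2-TZVP and 19.7 kcal/mol at ωB97M-V/def2-TZVP.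

Finally, where does the step lead? It ends at the isocyanate and the bromide ion. The path has a reaction energy of -42.5 kcal/mol at B3LYP-D3(BJ)/ma-def2-SVP (with p functions on hydrogen) in a conductor-like polarizable continuum model of water, in electronic energy, between the minima at the two ends of the path. It also has a reaction energy of -39.5 kcal/mol at ωB97M-V/def2-TZVP//B3LYP-D3(BJ)/ma-def2-SVP (with p functions on hydrogen) in a conductor-like polarizable continuum model of water, in electronic energy, between the minima at the two ends of the path.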